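`N#Cc1ccc(/[CH:7]=[CH:5]/[O:9][CH2:6][C:8]#[CH:1])cc1`

Notes on this one. C7 carries a benzene ring with a cyano group para to it, and C7 is double-bonded to C5. C5 bears O9, O9 is tied to the methylene carbon C6, C6 is bonded to C8, and C8 is triple-bonded to C1.

The step as drawn: `N#Cc1ccc(/[CH:7]=[CH:5]/[O:9][CH2:6][C:8]#[CH:1])cc1>>N#Cc1ccc([C@H:7]([CH:1]=[C:8]=[CH2:6])[CH:5]=[O:9])cc1`.

The step drawn here, read from left to right, is a propargyl Claisen-type [3,3]-sigmatropic rearrangement to an allene.

Reading the two sides: C7-C1 forms and O9-C6 breaks. C5-O9 rises to a double bond and C7-C5 drops to a single bond. C6-C8 rises to a double bond and C8-C1 drops from a triple to a double bond. At the transition state the reacting atoms form a ring of six atoms.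

The forecaster reasoned that the alkyne end would cost somewhat extra, since bending a linear alkyne toward the allene and breaking part of a strong triple bond should be harder than in the allyl case. It reasoned that C7 would build up some carbanion-like character, and that the electron-poor ring would spread it and trim the barrier a little. For the reaction energy, the forecaster reasoned that trading a carbon-oxygen single bond and a carbon-carbon double bond for a carbon-oxygen double bond and a carbon-carbon single bond should be favourable. It expected the alkyne-to-allene change and the lost conjugation with the ring to take some of that back.

Now the height of the climb. Unless something else is named, an energy here is an electronic energy at ωB97M-V/def2-TZVP on geometries from B3LYP-D3(BJ)/def2-SVP in the gas phase, and a barrier is counted from the reactant at its lowest located minimum. The calculation puts the saddle point at a barrier of 31.7 kcal/mol in electronic energy above the reactant at its lowest located minimum at ωB97M-V/def2-TZVP//B3LYP-D3(BJ)/def2-SVP in the gas phase. The blind forecast of 29.0 kcal/mol for the barrier in electronic energy above the reactant at its lowest located minimum at ωB97M-V/def2-TZVP//B3LYP-D3(BJ)/def2-SVP in the gas phase was 2.7 kcal/mol too low.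

Next, the kinds of energy. With the zero-point term included, the figure is a barrier of 29.6 kcal/mol in electronic energy with zero-point energy above the reactant at its lowest located minimum at ωB97M-V/def2-TZVP//B3LYP-D3(BJ)/def2-SVP in the gas phase. Enthalpy comes next, with a barrier of 29.3 kcal/mol in enthalpy above the reactant at its lowest located minimum at ωB97M-V/def2-TZVP//B3LYP-D3(BJ)/def2-SVP in the gas phase. The harmonic treatment of free energy gives a barrier of 30.7 kcal/mol in free energy (harmonic, 1 atm) above the reactant at its lowest located minimum at ωB97M-V/def2-TZVP//B3LYP-D3(BJ)/def2-SVP in the gas phase.

The treatment after Grimme places each vibration's entropy between that of a harmonic oscillator and that of a free rotor, the softer the vibration the closer to the rotor, while zero-point energy and enthalpy stay harmonic. With that treatment the saddle point stands at a barrier of 30.2 kcal/mol in free energy (low modes after Grimme, 1 atm) above the reactant at its lowest located minimum at ωB97M-V/def2-TZVP//B3LYP-D3(BJ)/def2-SVP in the gas phase.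

Then the standard state. The harmonic treatment now gives a barrier of 30.7 kcal/mol in free energy (harmonic, 1 M) above the reactant at its lowest located minimum at ωB97M-V/def2-TZVP//B3LYP-D3(BJ)/def2-SVP in the gas phase. The Grimme treatment gives a barrier of 30.2 kcal/mol in free energy (low modes after Grimme, 1 M) above the reactant at its lowest located minimum at ωB97M-V/def2-TZVP//B3LYP-D3(BJ)/def2-SVP in the gas phase.

One more starting point exists, and it comes with a barrier of 31.1 kcal/mol in electronic energy above the minimum at the reactant end of the path at ωB97M-V/def2-TZVP//B3LYP-D3(BJ)/def2-SVP in the gas phase.

The step leads to `C=C=C[C@H](C=O)c1ccc(C#N)cc1`. The separate molecules show a reaction energy of -18.9 kcal/mol in electronic energy between the separate, relaxed molecules of the two sides at ωB97M-V/def2-TZVP//B3LYP-D3(BJ)/def2-SVP in the gas phase. The blind forecast of -15.0 kcal/mol for the reaction energy in electronic energy between the separate, relaxed molecules of the two sides at ωB97M-V/def2-TZVP//B3LYP-D3(BJ)/def2-SVP in the gas phase was 3.9 kcal/mol too high. The path ends give a reaction energy of -19.6 kcal/mol in electronic energy between the minima at the two ends of the path at ωB97M-V/def2-TZVP//B3LYP-D3(BJ)/def2-SVP in the gas phase. They also give a reaction energy of -18.9 kcal/mol in electronic energy between the minima at the two ends of the path at B3LYP-D3(BJ)/def2-SVP in the gas phase.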